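`FC(F)(F)[C:4]#[N+:8][O-:9].O=C1C=CC(=O)[CH:3]=[C:7]1Cl>>O=C1C=CC(=O)[C@H:3]2[C:4](C(F)(F)F)=[N:8][O:9][C@@:7]12Cl`

`FC(F)(F)[C:4]#[N+:8][O-:9].O=C1C=CC(=O)[CH:3]=[C:7]1F>>O=C1C=CC(=O)[C@@H:3]2[C:4](C(F)(F)F)=[N:8][O:9][C@:7]12F`

The two reactions shown share their class: either one, taken from left to right as drawn, is a 1,3-dipolar cycloaddition of a nitrile oxide to an alkene.

The chloro member and the fluoro member have one and the same nitrile oxide on the left-hand side, in which C4 carries the trifluoromethyl group and is triply bonded to N8, with N8 bonded to O9; N8 bears the positive formal charge and O9 the negative one. The other molecule on the left-hand side of each is a six-membered ring with two carbonyl groups and two carbon-carbon double bonds, one of which is C3-C7. C3 carries a hydrogen. The right-hand side of each is one molecule. It has two bonds that the left-hand side lacks: C4-C3 and O9-C7. These close a five-membered ring through C3, C4, N8, O9 and C7, and this ring shares C3-C7 with the six-membered ring. No bond is gone as drawn: C3-C7 drops to a single bond, C4-N8 stands as a double bond on the right-hand side, and the formal charges on N8 and O9 are absent there. The one group changed between the members sits on C7: a chlorine atom in the chloro member, a fluorine atom in the fluoro member. On the left-hand side C7 is a carbon of the double bond to C3; on the right-hand side the group stands on that same carbon, now bonded to O9 as well, and so on an atom whose bonds change.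

Neither the level nor the medium changes: each number is a reaction energy at B3LYP-D3(BJ)/def2-SVP in the gas phase; either member's reaction energy is a difference between the separate, relaxed molecules of the two sides: right-hand side less left-hand side; the four numbers rest on the structures optimised at B3LYP-D3(BJ)/def2-SVP, on which the harmonic frequencies are computed at the same level; two reaction energies within 1.0 kcal/mol of each other are too close to call; otherwise the more negative one is named as the lower; free energy is meant at 298.15 K, with each molecule as an ideal gas at 1 atm; two molecules end as one in both reactions: translation and rotation are given up for vibration, a loss of entropy that the free energy counts and the electronic energy does not.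

The chloro member's reaction energy in electronic energy amounts to -37.9 kcal/mol, the fluoro member's to -42.8 kcal/mol: a difference of 4.9 kcal/mol, and the fluoro member lies lower.

In free energy, -20.2 kcal/mol is computed as the reaction energy of the chloro member, -24.8 kcal/mol as that of the fluoro member; the difference comes to 4.6 kcal/mol, and the lower value belongs to the fluoro member.

The fluoro member's reaction energy less the chloro member's equals the energy of an exchange on paper, in which the fluoro member's reaction runs forwards and the chloro member's backwards.

The chloro member's reaction energy shifts by +17.7 kcal/mol between electronic energy and free energy; the fluoro member's shifts by +18.0 kcal/mol; with its sign, the difference is -4.9 kcal/mol before and -4.6 kcal/mol after the change, 0.3 kcal/mol apart.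

For this class the count runs over 865 pairs, which draw on 961 reactions: 0.5 kcal/mol is the median size of a difference's change, 17.2 kcal/mol that of a reaction energy's shift; in eight pairs out of ten the change is 1.0 kcal/mol or less; a lower member is named in electronic energy in 624 pairs; in free energy that member stays lower in 553, gives way in none, and the call is too close in 71; that count includes this pair.

If the pair is a new one of this class, the difference in free energy can be put equal to the one in electronic energy, a rule that is off by 1.0 kcal/mol or less eight times out of ten; the lower member stays the lower in 553 of 624 pairs that can be ranked; for a single reaction energy the median shift is 17.2 kcal/mol, two times the difference's 0.5 kcal/mol or more; the counts compare one setting with the other and give no verdict on the harmonic treatment.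

This pair: a change of 0.3 kcal/mol in the difference, within the 1.0 kcal/mol that covers eight pairs in ten; in electronic energy as in free energy, the lower reaction energy belongs to the fluoro member.

How often such an estimate holds was counted on some computed cases of the class; for further cases it may hold less often.

With the geometries unchanged, a better level, ωB97M-V/def2-TZVP, gives electronic reaction energies of -45.8 kcal/mol for the chloro member and -51.1 kcal/mol for the fluoro member.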